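Groups first, reaction as drawn: `O=C[C:1]([CH:2]=[CH2:3])=[CH2:7].Fc1cc(F)cc(C[CH:8]=[O:5])c1>>O=C[C:1]1=[CH:2][CH2:3][C@@H:8](Cc2cc(F)cc(F)c2)[O:5][CH2:7]1`. In the left partner C1 carries a formyl group and holds a double bond to C7, a methylene end. C1 is also bonded to C2, and C2 shares the other double bond with C3, a second methylene end. The formyl group therefore stands on the neighbour of C7. In the aldehyde, C8 holds a double bond to O5, one hydrogen and a methylene link to a phenyl ring with two fluorines, which places that ring one carbon away from C8.

Reading the two sides against each other: C3-C8 forms and C7-O5 forms, and the product has a six-membered ring made of C1, C2, C3, C8, O5 and C7. C8-O5 drops to a single bond, C1-C7 drops to a single bond, C2-C3 drops to a single bond, and C1-C2 rises to a double bond. The step drawn here, read from left to right, is a hetero-Diels-Alder reaction of a diene with a heterodienophile. The transition state is exo, and its reacting atoms form a ring of six atoms.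

The saddle point and the minima on both sides were optimised at B3LYP-D3(BJ)/def2-SVP in gas phase. Every other level here is a single point on those geometries.

Open questions: how high is the barrier for this pair, how much energy separates the two sides, and how far does each number differ from level to level?

What follows is electronic energy at B3LYP-D3(BJ)/def2-SVP in the gas phase, with each barrier counted from the separated molecules, wherever nothing else is named. The geometry's own level gives a barrier that comes to 14.9 kcal/mol above the separated molecules, in electronic energy at B3LYP-D3(BJ)/def2-SVP in the gas phase. The step as a whole carries a reaction energy of -32.9 kcal/mol between the separate, relaxed molecules of the two sides, in electronic energy at B3LYP-D3(BJ)/def2-SVP in the gas phase.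

Next I keep the functional and change the basis set. That single point gives a barrier that comes to 18.3 kcal/mol above the separated molecules, in electronic energy at B3LYP-D3(BJ)/def2-TZVP//B3LYP-D3(BJ)/def2-SVP in the gas phase. For the two sides it has a reaction energy of -26.3 kcal/mol between the separate, relaxed molecules of the two sides, in electronic energy at B3LYP-D3(BJ)/def2-TZVP//B3LYP-D3(BJ)/def2-SVP in the gas phase. With B3LYP-D3(BJ)/def2-SVP as the reference, B3LYP-D3(BJ)/def2-TZVP//B3LYP-D3(BJ)/def2-SVP gives a barrier, counted from the separated molecules, that is 3.4 kcal/mol higher, in electronic energy in the gas phase.

Now the reverse: the basis set of the geometry stays and the functional changes. Here the calculation gives a barrier that comes to 12.9 kcal/mol above the separated molecules, in electronic energy at PBE0-D3(BJ)/def2-SVP//B3LYP-D3(BJ)/def2-SVP in the gas phase. The step as a whole comes with a reaction energy of -41.6 kcal/mol between the separate, relaxed molecules of the two sides, in electronic energy at PBE0-D3(BJ)/def2-SVP//B3LYP-D3(BJ)/def2-SVP in the gas phase. With B3LYP-D3(BJ)/def2-SVP as the reference, PBE0-D3(BJ)/def2-SVP//B3LYP-D3(BJ)/def2-SVP gives a barrier, counted from the separated molecules, that is 2.0 kcal/mol lower, in electronic energy in the gas phase.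

The remaining two levels change functional and basis set at once, and they share one basis set. Take the Minnesota functional's level: the saddle point stands at a barrier that comes to 18.9 kcal/mol above the separated molecules, in electronic energy at M06-2X/6-311+G(d,p)//B3LYP-D3(BJ)/def2-SVP in the gas phase. Its value for the two sides is a reaction energy of -34.4 kcal/mol between the separate, relaxed molecules of the two sides, in electronic energy at M06-2X/6-311+G(d,p)//B3LYP-D3(BJ)/def2-SVP in the gas phase. With B3LYP-D3(BJ)/def2-SVP as the reference, M06-2X/6-311+G(d,p)//B3LYP-D3(BJ)/def2-SVP gives a barrier, counted from the separated molecules, that is 4.0 kcal/mol higher, in electronic energy in the gas phase.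

Same basis set, one more functional, and the saddle point stands at a barrier that comes to 20.0 kcal/mol above the separated molecules, in electronic energy at ωB97X-D/6-311+G(d,p)//B3LYP-D3(BJ)/def2-SVP in the gas phase. Its value for the two sides is a reaction energy of -33.4 kcal/mol between the separate, relaxed molecules of the two sides, in electronic energy at ωB97X-D/6-311+G(d,p)//B3LYP-D3(BJ)/def2-SVP in the gas phase. With B3LYP-D3(BJ)/def2-SVP as the reference, ωB97X-D/6-311+G(d,p)//B3LYP-D3(BJ)/def2-SVP gives a barrier, counted from the separated molecules, that is 5.1 kcal/mol higher, in electronic energy in the gas phase.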